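Two bonds have to be made in `c1ccc([C:6]#[N+:7][S-:5])cc1.Fc1ccccc1[C:2]#[CH:1]>>Fc1ccccc1-[c:2]1[c:6](-c2ccccc2)[n:7][s:5][cH:1]1`: C6-C2 and S5-C1. As drawn, no bond breaks. In `[S-:5][N+:7]#[C:6]c1ccccc1`, C6 carries the phenyl group and is triply bonded to N7; N7 bears the formal positive charge, and S5, bonded to N7, bears the formal negative one. In the alkyne `[CH:1]#[C:2]c1ccccc1F`, C2 carries the fluorophenyl group and is triply bonded to C1, the terminal carbon with its hydrogen. The ring that closes in `Fc1ccccc1-[c:2]1[cH:1][s:5][n:7][c:6]1-c1ccccc1` has five members: C1, C2, C6, N7 and S5. The phenyl group stands on C6, the fluorophenyl group stands on the neighbouring C2, and C1, bonded to S5, keeps its hydrogen.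

As drawn, from left to right, this step is a 1,3-dipolar cycloaddition of a nitrile sulfide to an alkyne.

Its saddle point and the minima on both sides were optimised at B3LYP-D3(BJ)/def2-SVP, and each other level in this discussion is a single point on those geometries. Two matters stay open. How far does the barrier of this one saddle point differ from level to level, and in which direction at each? What does it come to at each level, and what reaction energy stands beside it?

What follows is electronic energy at B3LYP-D3(BJ)/def2-SVP in the gas phase, with each barrier counted from the separated molecules, wherever nothing else is named.

The shifts come first, each taken against the geometry's own level. The first level to take up differs in name from that reference by the dispersion suffix alone. With B3LYP-D3(BJ)/def2-SVP as the reference, B3LYP/def2-SVP//B3LYP-D3(BJ)/def2-SVP gives a barrier, counted from the separated molecules, that is 13.7 kcal/mol higher, in electronic energy in the gas phase. The next two levels carry other functionals and another basis set, and they are taken in turn. With B3LYP-D3(BJ)/def2-SVP as the reference, PBE0-D3(BJ)/def2-TZVP//B3LYP-D3(BJ)/def2-SVP gives a barrier, counted from the separated molecules, that is 2.0 kcal/mol higher, in electronic energy in the gas phase. The last of the three remains. With B3LYP-D3(BJ)/def2-SVP as the reference, ωB97X-D/def2-TZVP//B3LYP-D3(BJ)/def2-SVP gives a barrier, counted from the separated molecules, that is 6.7 kcal/mol higher, in electronic energy in the gas phase.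

Now the barriers themselves, in the same order, beginning with the level of the geometry. At the head of the series stands a barrier that comes to 4.4 kcal/mol above the separated molecules, in electronic energy at B3LYP-D3(BJ)/def2-SVP in the gas phase. Second comes a barrier that comes to 18.1 kcal/mol above the separated molecules, in electronic energy at B3LYP/def2-SVP//B3LYP-D3(BJ)/def2-SVP in the gas phase. Next comes a barrier that comes to 6.4 kcal/mol above the separated molecules, in electronic energy at PBE0-D3(BJ)/def2-TZVP//B3LYP-D3(BJ)/def2-SVP in the gas phase. The series closes with a barrier that comes to 11.1 kcal/mol above the separated molecules, in electronic energy at ωB97X-D/def2-TZVP//B3LYP-D3(BJ)/def2-SVP in the gas phase.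

Now the other end of the path. The two separate reactants stand on one side and the relaxed product stands on the other, with the two new bonds in place and the five-membered ring closed. What energy lies between these two sides, level by level? The series opens with a reaction energy that comes to -78.0 kcal/mol between the separate, relaxed molecules of the two sides, in electronic energy at B3LYP-D3(BJ)/def2-SVP in the gas phase. Second comes a reaction energy that comes to -67.1 kcal/mol between the separate, relaxed molecules of the two sides, in electronic energy at B3LYP/def2-SVP//B3LYP-D3(BJ)/def2-SVP in the gas phase. Next comes a reaction energy that comes to -87.3 kcal/mol between the separate, relaxed molecules of the two sides, in electronic energy at PBE0-D3(BJ)/def2-TZVP//B3LYP-D3(BJ)/def2-SVP in the gas phase. The series closes with a reaction energy that comes to -82.9 kcal/mol between the separate, relaxed molecules of the two sides, in electronic energy at ωB97X-D/def2-TZVP//B3LYP-D3(BJ)/def2-SVP in the gas phase.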